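`COc1ccccc1[C:6]#[N+:3][CH-:7][C:9](C)=[CH2:5]>>COc1ccccc1[C:6]1=[N:3][CH:7]=[C:9](C)[CH2:5]1`

`COC(=O)c1ccc([C:6]#[N+:3][CH-:7][C:9](C)=[CH2:5])cc1>>COC(=O)c1ccc([C:6]2=[N:3][CH:7]=[C:9](C)[CH2:5]2)cc1`

As drawn, from left to right, either reaction is a 1,5-electrocyclisation of a C-vinyl nitrile ylide.

The single change between the two structures is the aryl group on C6: a 2-methoxyphenyl ring in the 2-methoxyphenyl member, a 4-(methoxycarbonyl)phenyl ring in the 4-(methoxycarbonyl)phenyl member. C6 is itself a reacting atom, the one at which the new bond closes, and the aryl group is attached to it directly. In the 2-methoxyphenyl member the methoxy group stands on the ring carbon next to the one bound to C6; in the 4-(methoxycarbonyl)phenyl member the methyl ester stands on the ring carbon opposite that one. The rest of the drawing is common to both. Each reactant is an open chain in which C6 is triply bonded to N3, which bears a formal positive charge; N3 is singly bonded to C7, which bears a formal negative charge and one hydrogen; C7 is joined to C9, and C9 carries a methyl group and a double bond to the methylene carbon C5. In both reactions C6-C5 forms, and no bond breaks. C6-N3 is drawn triple on the left and double on the right, C9-C5 drops to a single bond, and C7-C9 rises to a double bond. Each product is a neutral ring compound. Its ring has five members, four carbons and one nitrogen. The aryl group stays on C6, and C5 is a ring methylene between C6 and C9.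

Every barrier below is an electronic energy at B3LYP-D3(BJ)/def2-SVP; one set of geometries, from the gas phase, serves both media; gaps of 1.0 kcal/mol or less are left uncalled; a barrier means, for both members, the height above the reactant at its lowest located minimum.

The 2-methoxyphenyl member's barrier stands at 15.0 kcal/mol and the 4-(methoxycarbonyl)phenyl member's at 12.6 kcal/mol in the gas phase: the 4-(methoxycarbonyl)phenyl member has the lower barrier, by 2.4 kcal/mol.

The barriers in a conductor-like polarizable continuum model of acetonitrile are 13.8 kcal/mol for the 2-methoxyphenyl member and 12.7 kcal/mol for the 4-(methoxycarbonyl)phenyl member; the 4-(methoxycarbonyl)phenyl member's is the lower by 1.1 kcal/mol.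

Going from the gas phase to the conductor-like model of acetonitrile, the barrier of the 2-methoxyphenyl member moves by -1.2 kcal/mol, that of the 4-(methoxycarbonyl)phenyl member by +0.1 kcal/mol; with its sign, as the 4-(methoxycarbonyl)phenyl member's barrier less the 2-methoxyphenyl member's, the gap reads -2.4 kcal/mol and then -1.1 kcal/mol: a move of 1.3 kcal/mol.

Taking the counted pairs of the class together, 112 pairs of 98 reactions, the median size of a barrier's move is 0.3 kcal/mol, that of a gap's move 0.3 kcal/mol; 0.5 kcal/mol or less is the move of eight gaps in ten; counted over the 57 pairs whose gap is called in the gas phase: the same order in the conductor-like model of acetonitrile in 48, the other order in none, too close to call in 9; this pair is one of those counted.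

For a further pair of this class, carry the gap over from the gas phase to the conductor-like model of acetonitrile unchanged and allow 0.5 kcal/mol, which covers eight cases of ten; a single barrier moves no further here than a gap: 0.3 kcal/mol in the median against 0.3 kcal/mol; these numbers leave aside how near the continuum model comes to the truth.

This pair's own move of the gap, 1.3 kcal/mol, lies beyond the 0.5 kcal/mol that covers eight cases of ten; and the order stands: the lower barrier is the 4-(methoxycarbonyl)phenyl member's in the gas phase and in the conductor-like model of acetonitrile.

How often such an estimate holds was counted on some computed cases of the class; for further cases it may hold less often.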